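Notes to self on the hydrogen shift in `C[C@H]1COC=N1`. On seeing the structures, the forecaster thought of a hydrogen hopping between two neighbouring ring atoms. The labelled reaction is `C[C@H]1CO[CH:5]=[N:6]1>>C[C@H]1C[O+]=[C-:5][NH:6]1`. Reading it off the drawing: H5 sits on C5, which is joined to the ring oxygen and doubly bonded to N6. C5-H5 breaks and N6-H5 forms. In `C[C@H]1C[O+]=[C-]N1` the carbon carries a formal negative charge and the oxygen a formal positive one. The three reacting atoms make a ring of three at the transition state.

The forecaster reasoned that the product with its bare carbon should lie above the reactant in energy. It reasoned that the hydrogen would have to bridge C5 and N6 in an awkward three-membered arrangement. The forecaster argued that no lone pair would be well placed to assist the transfer. It thought that the methyl group and the ring oxygen would do little to help. A high barrier was therefore expected. The forecaster held that a transition state leading to a product of higher energy should look like that product. The old bond to carbon was thus expected to be stretched considerably, and the new bond to nitrogen was expected to be fairly short already. The guess on position was a late transition state.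

Now the geometry from the calculation. The hydrogen starts with C5-H5 at 1.09 Å at the reactant end of the path and ends with N6-H5 at 1.01 Å at the product end of the path. In between, the saddle point has N6-H5 at 1.29 Å and C5-H5 at 1.28 Å at the transition state. The calculation gives it a single imaginary frequency of 1677i cm-1, and the path runs in one stage.

How far have the bonds gone? A convention to fix for these notes: charges are IAO charges and bond orders are Wiberg bond orders in the IAO basis, at B3LYP-D3(BJ)/def2-SVP. The calculation gives C5-H5 with a bond order of 0.49 at the transition state and N6-H5 with a bond order of 0.39. The ring bond between the two termini appears as C5-N6 with a bond order of 1.61. In terms of progress, C5-H5 has made 47% of its change in bond order, and N6-H5 has made 43% of its change in bond order. On average, the two forming and breaking bonds have made 45% of their change in bond order on average. The calculation also gives a synchronicity of 0.96 at the transition state.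

What happens to the charge on the moving hydrogen? It goes from H5 with a charge of 0.16 e at the reactant end of the path to H5 with a charge of 0.28 e at the transition state. For the carbon the calculation gives C5 with a charge of 0.20 e at the reactant end of the path and then C5 with a charge of 0.03 e at the transition state.

Now the energies, with the convention said once: unless something else is named, an energy here is an electronic energy at ωB97M-V/def2-TZVP on geometries from B3LYP-D3(BJ)/def2-SVP in the gas phase, and a barrier is counted from the minimum at the reactant end of the path. The calculation gives a barrier of 69.7 kcal/mol in electronic energy above the minimum at the reactant end of the path at ωB97M-V/def2-TZVP//B3LYP-D3(BJ)/def2-SVP in the gas phase. For the step as a whole it gives a reaction energy of 24.4 kcal/mol in electronic energy between the minima at the two ends of the path at ωB97M-V/def2-TZVP//B3LYP-D3(BJ)/def2-SVP in the gas phase.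

The verdicts, item by item. On the height of the climb, the blind forecast of 65.0 kcal/mol for the barrier in electronic energy above the minimum at the reactant end of the path at ωB97M-V/def2-TZVP//B3LYP-D3(BJ)/def2-SVP in the gas phase came out 4.7 kcal/mol too low. On the new bond to nitrogen, the blind forecast of 1.26 Å for N6-H5 at the transition state came out 0.03 Å too short, which counts as a hit. On the old bond to carbon, the forecast of 1.40 Å for C5-H5 came out 0.12 Å too long, which counts as a hit. On where the saddle point sits along the path, the blind forecast that the transition state would be late does not hold: the transition state is central.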